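What ring of atoms carries the changes in `C[N:1]([C:4]#N)[C:6](O)=[O:2]>>C/[N:1]=[C:6](\O)[O:2][C:4]#N`? At the saddle point of this step the reacting atoms N1, C4, O2 and C6 form a ring of four atoms. This step is classed by the bonds that change in it: a carbon-oxygen bond forms, a carbon-nitrogen bond breaks, a carbon-nitrogen single bond becomes a double bond and a carbon-oxygen double bond becomes a single bond; the other members are steps that start from one molecule, taken from two public data sets and computed anew, that share this pattern. In the steps of one class the same bonds change and the same ones share an atom; the members have at most 10 non-hydrogen atoms.

What is the starting molecule? It is a carbamic acid whose nitrogen, N1, bears no hydrogen. N1 carries three groups: a methyl group, a cyano group joined through its carbon C4, and the carboxyl carbon C6. C6 has three neighbours of its own: N1, a hydroxyl group and O2, which is joined to it by a double bond and has no other neighbour. C4 is bonded to N1 and, by a triple bond, to an unlabelled nitrogen. Reactant and product contain the same atoms, so the step is an isomerisation of a single molecule.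

Which bonds change between the labelled atoms? The cyano carbon C4 exchanges one neighbour for another: N1-C4 breaks and C4-O2 forms. Two further bonds change in order alone: N1-C6 rises to a double bond and C6-O2 drops to a single bond.

What is new in the product? The cyano group now stands on O2, which bridges C6 and C4. N1 has two neighbours, the methyl group and C6, and its double bond goes to C6.

Both barriers count from the minimum at the reactant end of the path, at B3LYP-D3(BJ)/def2-SVP, with geometries and harmonic frequencies of that level, as an ideal gas at 298.15 K and 1 atm; in this class one molecule passes through the saddle point. To reach a free energy of activation the electronic barrier is corrected for zero-point energy, for thermal enthalpy and, through minus the temperature times its change, for entropy. A correction of -1.4 kcal/mol leads from this step's barrier of 64.0 kcal/mol in electronic energy to 62.6 kcal/mol in free energy. 111 of this class's steps give a median correction of -2.3 kcal/mol; their middle four fifths span -3.1 kcal/mol to -1.1 kcal/mol; the step told here lies inside that range. On a further step of the class take 2.3 kcal/mol off the electronic barrier and keep a margin of 1.2 kcal/mol: that held in at least four of five counted steps. What the median correction gives here, 61.7 kcal/mol, misses the computed 62.6 kcal/mol by 0.9 kcal/mol: inside the margin.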